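Student: Where along the path does the methoxy group let go of carbon and take hold of nitrogen in this rearrangement?

Let us read the structures. The reactant is `[H]/[N:9]=[CH:5]\[C:7](=O)[O:2]C` and the product is `C[O:2][NH:9][CH:5]=[C:7]=O`. C7 is the ester carbon. It carries a carbonyl oxygen, the methoxy oxygen O2 and the neighbouring carbon C5. C5 bears one hydrogen and is doubly bonded to the imine nitrogen N9, which bears a hydrogen of its own. O2 carries a methyl group that is still on it in the product. In the step, C7-O2 breaks and O2-N9 forms. C5-N9 drops to a single bond, and C7-C5 rises to a double bond. The reacting atoms O2, C7, C5 and N9 make up a ring of four atoms at the transition state.

What would one guess from the drawing alone? A forecaster who saw only the structures reasoned that a strong bond from carbon to oxygen is given up for a weak bond from nitrogen to oxygen. It reasoned that the four-membered arrangement adds to the cost, and it expected the barrier to be that of a forbidden-like shift. The forecaster judged the product to be less stable than the reactant, so it expected a late transition state. The forecaster thought that the carbon-oxygen bond would stretch as the carbonyl oxygen builds up the ketene on C7, and that the nitrogen-oxygen bond would close only once O2 has swung across. It expected a continuous passage all the same, with the bonds changing in a single stage.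

Now we walk along the path. Two conventions come beforehand: energies are given in electronic energy at B3LYP-D3(BJ)/def2-SVP in the gas phase, unless something else is named, and a barrier is counted from the minimum at the reactant end of the path, and bond orders are Wiberg bond orders in the IAO basis.

Look at the old bond from the ester carbon to O2, and at the gap between O2 and the nitrogen. The calculation gives a point where at 25% of the stretch of the path in which the bonds change the electronic energy at B3LYP-D3(BJ)/def2-SVP in the gas phase is 52.6 kcal/mol above the minimum at the reactant end of the path, with O2-N9 at 2.38 Å (bond order 0.04), C7-O2 at 1.71 Å (0.74).

Next, keep your eye on the same two distances near the top of the profile, where the methoxy oxygen stands between its two partners. There at 75% of that stretch the energy is 91.2 kcal/mol, with O2-N9 at 1.91 Å (bond order 0.56), C7-O2 at 2.19 Å (0.26).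

Where is the top itself? By the calculation, the transition state comes at 71% of the stretch of the path in which the bonds change. On its position: the blind forecast that the transition state would be late holds: judged by how far the bond changes have come, the transition state is late.

Do the two bonds to O2 change side by side? The calculation marks each bond's midpoint: C7-O2 reaches half of its change at 47% of the stretch of the path in which the bonds change, and O2-N9 reaches half of its change at 70% of that stretch. On the sequence: the blind forecast that C7-O2 would change before O2-N9 along the path holds: along the path O2-N9 lags behind C7-O2. On the course of the path: the forecast that the path would run in one stage holds: along the path the bonds change in one stage.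

How high is the climb? The calculation gives a 91.4 kcal/mol barrier in electronic energy above the minimum at the reactant end of the path at B3LYP-D3(BJ)/def2-SVP in the gas phase. On the same geometries it also gives a 97.1 kcal/mol barrier in electronic energy above the minimum at the reactant end of the path at ωB97M-V/def2-TZVP//B3LYP-D3(BJ)/def2-SVP in the gas phase. As for the height, the blind forecast of 52.0 kcal/mol for the barrier in electronic energy above the minimum at the reactant end of the path at B3LYP-D3(BJ)/def2-SVP in the gas phase came out 39.4 kcal/mol too low.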